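Which bonds have to be made, and which broken, in `F[C@:8]1(CC2CC2)[N:5]=[N:3]1>>F[C:8]CC1CC1.[N:5]#[N:3]`? The step drawn here, read from left to right, is a loss of dinitrogen from a diazirine to a carbene. Start with the left side. You have a three-membered ring of C8, N5 and N3, with a double bond between N5 and N3. What does C8 carry outside the ring? It carries a fluorine atom and a methylene group, and that methylene group is joined to a cyclopropane ring. Now the bonds. C8-N5 breaks and C8-N3 breaks, and no new bond forms between atoms that were apart. What stands on the right side? You find two separate molecules. One is dinitrogen, with a triple bond between N5 and N3. The other is the carbene, where C8 has two neighbours, the fluorine atom and the methylene group. The geometries come from B3LYP-D3(BJ)/def2-SVP and stay the same at both levels; by reaction energy is meant the difference between the separate, relaxed molecules of the two sides; the comparison is of electronic energies in the gas phase. From B3LYP-D3(BJ)/def2-SVP to B3LYP-D3(BJ)/def2-TZVP this step's reaction energy goes from 14.6 kcal/mol to 7.6 kcal/mol: a shift of -7.0 kcal/mol. Within the class, over 107 counted steps, shifts run from -8.5 kcal/mol to -7.2 kcal/mol in eight cases of ten, with a median of -7.9 kcal/mol; this step is among those counted and lies over that span. On a further step of the class, the class's rule gives that step's reaction energy at B3LYP-D3(BJ)/def2-TZVP as the one at B3LYP-D3(BJ)/def2-SVP less 7.9 kcal/mol; 0.7 kcal/mol is the margin, that span's farthest reach from its median; what the margin covers is the shift's spread among the counted steps, not the error of either level. This step by the rule: 14.6 kcal/mol less 7.9 kcal/mol comes to 6.7 kcal/mol; the calculation at B3LYP-D3(BJ)/def2-TZVP has 7.6 kcal/mol, 0.9 kcal/mol away, outside the margin.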